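`[H]/[O+:7]=[C-:8]/[CH:9](O)[C:11](N)=O>>N[C:11](=O)/[C:8]([OH:7])=[CH:9]/O` is the first reaction, `[H]/[N:3]=[N:13]\[C:10](C)=[C:5](O)[OH:4]>>C/[C:10](=[N:13]/[NH2:3])[C:5](O)=[O:4]` the second reaction.

Between the shift of an amide group from one carbon to its neighbour and the passage of a hydrogen from oxygen to nitrogen, how do the two barriers stand to each other in electronic energy, and which is the higher in free energy?

The first reaction starts from `[H]/[O+:7]=[C-:8]/[CH:9](O)[C:11](N)=O`. The chain has three carbons. C8 stands at one end, drawn with a negative formal charge and a double bond to O7, which carries a positive formal charge and one hydrogen. Apart from O7, C8 has a single neighbour, C9, and it bears no hydrogen. The two formal charges cancel, and the molecule is neutral.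

C9 is the middle carbon. It holds four different things: C8, one hydrogen, a hydroxyl group and C11. C11 is the carbon of a primary amide, with a double bond to its own oxygen and a single bond to an amino group that has two hydrogens.

What changes is the place of the amide. C11-C9 breaks and C11-C8 forms, and the whole amide group, with its oxygen and its nitrogen unchanged, passes from the middle carbon to the end carbon. C8, C9 and C11 are the three atoms that make the ring at the saddle point. O7 is bonded to C8 and stands outside that ring.

The two other changes lie along the old chain. C8-O7 drops to a single bond, and the formal charges on both atoms are gone. C9-C8 rises to a double bond. The product `N[C:11](=O)/[C:8]([OH:7])=[CH:9]/O` is an enediol: each carbon of the double bond bears a hydroxyl group, C8 has the amide beside it, and C9 keeps its hydrogen. Every hydrogen sits on the same atom at the end as at the start.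

The second reaction starts from `[H]/[N:3]=[N:13]\[C:10](C)=[C:5](O)[OH:4]`. At one end is a diazene unit: N3 bears one hydrogen and is joined by a double bond to N13. N13 is bonded to C10, which also holds a methyl group and a double bond to C5. C5 carries two hydroxyl groups, one of which is O4 with its hydrogen H4.

Read from N3 over N13, C10, C5 and O4 to H4, these are six atoms in a row, with double and single bonds in alternation from N3 up to C5. The same six atoms form the ring at the saddle point. O4-H4 breaks and N3-H4 forms: the hydrogen leaves the oxygen end of the row and arrives at the nitrogen end.

Each of the four bonds between the heavy atoms of the row changes its drawn order. N13-N3 drops to a single bond, C10-N13 rises to a double bond, C5-C10 drops to a single bond, and C5-O4 rises to a double bond. The product is `C/[C:10](=[N:13]/[NH2:3])[C:5](O)=[O:4]`. N3 is now an amino group, and C10 with N13 and N3 is a hydrazone. C5 with O4 and the remaining hydroxyl group is a carboxylic acid group. The methyl group is untouched.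

The two drawings share several traits. Each shows one neutral molecule that rearranges into one isomer of itself. In each, one bond forms and one breaks, and a group or an atom passes from one place in the skeleton to another while double bonds are redrawn around it. Each product holds a carbonyl group next to a carbon with a double bond.

They also part in many ways. What moves in the amide shift is a carbon with its whole group attached, over one position, through a ring of three. What moves in the other is a bare hydrogen, from one end of a six-atom row to the other, through a ring of six. The amide molecule is drawn with formal charges that vanish; the diazene has none on either side. One skeleton has a nitrogen-nitrogen bond and a methyl group, the other has neither.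

Set side by side by the atoms that take part, in the second reaction a hydrogen is among the atoms whose bonds form or break, in the first reaction none is; both start from one molecule and end as one.

The level is ωB97M-V/def2-TZVP on geometries from B3LYP-D3(BJ)/def2-SVP in the gas phase throughout; each barrier is counted from the minimum at the reactant end of the path. Temperature 298.15 K; zero-point and thermal terms from a frequency calculation at B3LYP-D3(BJ)/def2-SVP.

From electronic energy to free energy, the first reaction's barrier in kcal/mol reads 15.2 (electronic energy), 14.4 (zero-point energy added), 14.1 (enthalpy), 15.2 (free energy, harmonic, 1 atm), 14.8 (free energy, low modes after Grimme, 1 M).

The second reaction's barrier in kcal/mol: electronic energy 14.9; with zero-point energy 12.6; enthalpy 12.0; free energy (harmonic, 1 atm) 13.2; free energy (low modes after Grimme, 1 M) 13.2.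

Moving the standard state from 1 atm to 1 M leaves both free-energy barriers as they are: in each reaction one species goes in and one saddle point comes out. The low modes' treatment after Grimme moves the first reaction's barrier by -0.4 and the second's by 0.0 kcal/mol in the last step, apart from the standard state.

The amide shift has C8, C9 and C11 in a ring of three at its saddle point: among the 665 reactions from one molecule with no hydrogen among the atoms whose bonds form or break, whose changing bonds close a ring of three, the zero-point step has a median of -1.8 and its first and last tenth at -2.6 and -1.0 kcal/mol: the first reaction's, -0.8 kcal/mol, lies above the last. For the passage of H4 from O4 to N3, among the 250 reactions from one molecule, where a hydrogen goes from oxygen to nitrogen, the zero-point step has a median of -3.2 and its first and last tenth at -4.1 and -2.3 kcal/mol: the second reaction's, -2.3 kcal/mol, lies just at the last of these two tenths.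

Amide shift and hydrogen passage placed next to each other: with zero-point energy the second reaction's barrier changes by -2.3 and the first reaction's by -0.8 kcal/mol: the lower step, by 1.5 kcal/mol, is the second reaction's.

Counted off the drawings, the amide molecule has five bonds to hydrogen and the diazene six: the first reaction has five modes above 2,500 cm-1 in the reactant and five at the saddle point; the second has six and five; in both the first count equals the number of bonds to hydrogen atoms; in the second reaction one bond to hydrogen breaks, O4-H4, and one such mode is missing at the saddle point; in the first reaction none breaks and none is missing.

With the stretches of the bonds to hydrogen set apart from the rest, the first reaction's zero-point step has +0.3 from the modes above 2,500 cm-1 and -1.1 kcal/mol from all other modes together, the second's -5.1 and +2.8 kcal/mol: the part of the modes above 2,500 cm-1 is the lower in the second reaction, by 5.4 kcal/mol.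

One member of the pair moves a hydrogen and the other moves an amide carbon: in this pair, as in 79 of 100 of its kind, the lower zero-point step is that of the reaction with a hydrogen among the atoms whose bonds form or break. The modes above 2,500 cm-1 are the stretches of the bonds to hydrogen; in the second reaction the hydrogen whose bond breaks has no such stretch at the saddle point, and that stretch's zero-point energy comes off the barrier.

Back to the opening question on the amide shift and the hydrogen passage: in electronic energy the two barriers lie within 1.0 kcal/mol of each other; in free energy (low modes after Grimme, 1 M) the first reaction's is the higher by 1.6 kcal/mol.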